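`c1coc([C:2]2=[CH:8][C@@H:5]([SiH3:4])[CH:9]=[CH:6]2)n1`

Start with the ring. The molecule is a cyclopentadiene with two groups on it: a silyl group and an oxazole ring, the oxazole joined through the carbon that lies between its oxygen and its nitrogen. Going round, the ring atoms are C2, C8, C5, C9 and C6, five carbons in all. The oxazole sits on C2, which carries no hydrogen. The silyl group, with its silicon labelled Si4, sits on C5, the one saturated ring carbon, and C5 also carries a hydrogen and is a stereocentre. The ring neighbours of C5 are C8 and C9. The double bonds as drawn are C2-C8 and C9-C6, so C8 stands between the oxazole carbon and the silyl carbon, while C9 is an alkene carbon with a hydrogen and no group on it.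

The step runs `c1coc([C:2]2=[CH:8][C@@H:5]([SiH3:4])[CH:9]=[CH:6]2)n1>>c1coc([C:2]2=[CH:6][C@H:9]([SiH3:4])[CH:5]=[CH:8]2)n1`.

Read across the arrow, and silicon has changed carbons. Si4-C9 forms and Si4-C5 breaks, so the silyl group has moved to the neighbouring ring carbon and C9 is now the saturated one. Nothing leaves the molecule and nothing comes in. The double bonds answer to that move. C5-C8 rises to a double bond and C6-C2 rises to a double bond, while C9-C6 drops to a single bond and C2-C8 drops to a single bond. The ring is still a cyclopentadiene, with the oxazole still on C2. Count the atoms between the two groups: in the reactant C8 lies between C5 and C2, and in the product C6 lies between C9 and C2. The connectivity is the same on both sides of the arrow, and the product as drawn is the mirror image of the reactant. The step swaps one hand of the compound for the other. The question for a chemist is how high the barrier to that swap stands.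

No structure was relaxed in a solvent: each number there rests on single points at the gas-phase geometries and is set against the gas phase; energies are electronic, at B3LYP-D3(BJ)/def2-SVP, the barrier counted from the minimum at the reactant end of the path; 0.5 kcal/mol or less counts as about the same.

For the silyl group to pass from C5 to C9, the calculation gives a barrier of 14.4 kcal/mol in the gas phase.

In acetonitrile the conductor-like model lowers the barrier by 0.5 kcal/mol and SMD lowers it by 0.5 kcal/mol: both count as about the same as in the gas phase.

In toluene the conductor-like model lowers the barrier by 0.3 kcal/mol and SMD lowers it by 0.1 kcal/mol: both count as about the same as in the gas phase.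

Between the two solvents in the conductor-like model the barrier differs by 0.2 kcal/mol, which counts as about the same.

The charges are IAO charges.

The labelled atoms as drawn are the silicon Si4 and the ring carbons C2, C5, C6, C8 and C9; at them Si4-C9 forms, Si4-C5 breaks, C5-C8 and C6-C2 rise to double bonds, and C9-C6 and C2-C8 drop to single bonds.

The labelled atoms bear about as much charge, whatever its sign, at the transition state as at the reactant end of the path.

Of every 100 steps computed alike whose labelled atoms bear about as much charge, signs aside, at the transition state, acetonitrile in the conductor-like model lowers the barrier in 51, leaves it about the same in 33 and raises it in 16: this step is one of the 33 with about the same barrier; in SMD acetonitrile leaves this step's barrier about the same.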